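`c1ccc(-[n:9]2[n:5][n:4][c:6](-c3ncco3)[n:8]2)cc1`

Notes to self, one reaction. Groups first: a phenyl group stands on N9 and an oxazole ring stands on C6, and these are the two substituents of the central ring. As drawn: `c1ccc(-[n:9]2[n:5][n:4][c:6](-c3ncco3)[n:8]2)cc1>>c1ccc([N-:9][N+:8]#[C:6]c2ncco2)cc1.[N:5]#[N:4]`. As drawn, from left to right, this step is a loss of dinitrogen from a 2,5-disubstituted tetrazole to a nitrile imine.

The reactant is three rings joined by two single bonds. The central one is a five-membered ring of four nitrogens and one carbon, drawn with no formal charges. Worth keeping the order straight: going round, it runs N9, N5, N4, C6, N8 and back to N9. So N9 has N5 and N8 as ring neighbours, and C6 has N4 and N8. N4, N5 and N8 bear no substituent, and none of the reacting atoms bears a hydrogen. The phenyl group is joined to N9 through one of its ring carbons and carries nothing else. The oxazole is also a five-membered ring, with one oxygen and one nitrogen, and it is joined to C6 through the ring carbon between those two atoms. Neither of these outer rings has a bond on the list of changes.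

Now the bonds. Two ring bonds break, C6-N4 and N9-N5, and that opens the central ring and cuts out the N5 and N4 pair. These two atoms now hold to each other alone: N5-N4 rises to a triple bond, giving `N#N`. The other product is open-chain, `c1ccc([N-:9][N+:8]#[C:6]c2ncco2)cc1`. New in it is the triple bond C6-N8, with C6 bearing the oxazole ring, N8 bearing a formal positive charge, and N9 bearing a formal negative charge and the phenyl group.

B3LYP-D3(BJ)/def2-SVP for energies, geometries and harmonic frequencies alike, an ideal gas at 298.15 K and 1 atm; in this class one molecule passes through the saddle point, and barriers count from the reactant at its lowest located minimum. The Gibbs free energy of activation is the electronic barrier plus the changes in zero-point energy and thermal enthalpy, plus the entropy term, which is minus the temperature times the change in entropy. In electronic energy 38.6 kcal/mol, in free energy 33.6 kcal/mol: this reaction's correction comes to -5.0 kcal/mol. One molecule keeps its translation and nearly all its rotation: the entropy term alone comes to -2.1 kcal/mol. Over 197 counted reactions of the class: a median of -4.7 kcal/mol, -5.0 kcal/mol to -4.1 kcal/mol for four in five; here it lies at the lower end of that range. For a further reaction of the class: its electronic barrier less 4.7 kcal/mol, margin 0.6 kcal/mol: enough in at least four of five counted reactions. What the median correction gives here, 33.9 kcal/mol, misses the computed 33.6 kcal/mol by 0.3 kcal/mol: inside the margin.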